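I take the drawing as it stands: `N#CC[CH:7]=[CH2:9].O=[N+]([O-])c1ccc([C:2](=[O:10])[O:3][OH:6])cc1>>N#CC[C@H:7]1[CH2:9][O:6]1.O=[N+]([O-])c1ccc([C:2]([OH:10])=[O:3])cc1`. C9 is a bare methylene end of the double bond. C7 carries a methylene group, and that methylene bears the cyano group. On the other molecule, O6 bears H6 and is joined to O3. O3 sits on C2. C2 also carries the carbonyl oxygen O10 and a benzene ring, and that ring has a nitro group in the para position.

The step drawn here, read from left to right, is an epoxidation of an alkene by a peracid (the Prilezhaev reaction).

Now I list the bond changes. C9-O6 forms and C7-O6 forms, and O6 ends up bridging the two carbons. C9-C7 drops to a single bond. O6-O3 breaks and O6-H6 breaks. H6-O10 forms. In the same step C2-O10 drops to a single bond and O3-C2 rises to a double bond.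

I fix the structures next. The saddle point and the minima on both sides were optimised at B3LYP-D3(BJ)/def2-SVP in gas phase. Every other level here is a single point on those structures. I have three questions. How high is the barrier where the structures were found? How far does that number differ at each other level? What becomes of the reaction energy?

Here the level is B3LYP-D3(BJ)/def2-SVP in the gas phase, energies are told in electronic energy and a barrier is measured from the separated molecules, save where something else is named. The calculation gives a 13.9 kcal/mol barrier above the separated molecules, in electronic energy at B3LYP-D3(BJ)/def2-SVP in the gas phase. Between the two sides there is a -49.1 kcal/mol reaction energy between the separate, relaxed molecules of the two sides, in electronic energy at B3LYP-D3(BJ)/def2-SVP in the gas phase.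

I start with the dispersion term. At B3LYP-D3(BJ)/def2-SVP, in electronic energy, the D3(BJ) dispersion term lowers the barrier, counted from the separated molecules, by 3.8 kcal/mol. Now I take that term away. Next comes a 17.7 kcal/mol barrier above the separated molecules, in electronic energy at B3LYP/def2-SVP//B3LYP-D3(BJ)/def2-SVP in the gas phase. Beside it stands a -49.6 kcal/mol reaction energy between the separate, relaxed molecules of the two sides, in electronic energy at B3LYP/def2-SVP//B3LYP-D3(BJ)/def2-SVP in the gas phase.

I restore a dispersion term, change the functional and keep the basis set. This step brings a 17.5 kcal/mol barrier above the separated molecules, in electronic energy at PBE0-D3(BJ)/def2-SVP//B3LYP-D3(BJ)/def2-SVP in the gas phase. For the two sides I get a -54.4 kcal/mol reaction energy between the separate, relaxed molecules of the two sides, in electronic energy at PBE0-D3(BJ)/def2-SVP//B3LYP-D3(BJ)/def2-SVP in the gas phase. In electronic energy in the gas phase, the change from B3LYP-D3(BJ)/def2-SVP to PBE0-D3(BJ)/def2-SVP//B3LYP-D3(BJ)/def2-SVP raises the barrier, counted from the separated molecules, by 3.6 kcal/mol.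

What does a change of basis set give? I keep that functional and find an 18.8 kcal/mol barrier above the separated molecules, in electronic energy at PBE0-D3(BJ)/def2-TZVP//B3LYP-D3(BJ)/def2-SVP in the gas phase. The two sides now stand at a -51.7 kcal/mol reaction energy between the separate, relaxed molecules of the two sides, in electronic energy at PBE0-D3(BJ)/def2-TZVP//B3LYP-D3(BJ)/def2-SVP in the gas phase. In electronic energy in the gas phase, the change from B3LYP-D3(BJ)/def2-SVP to PBE0-D3(BJ)/def2-TZVP//B3LYP-D3(BJ)/def2-SVP raises the barrier, counted from the separated molecules, by 4.9 kcal/mol.

One functional remains, on that same basis set. Here I read a 25.0 kcal/mol barrier above the separated molecules, in electronic energy at ωB97M-V/def2-TZVP//B3LYP-D3(BJ)/def2-SVP in the gas phase. With it goes a -50.5 kcal/mol reaction energy between the separate, relaxed molecules of the two sides, in electronic energy at ωB97M-V/def2-TZVP//B3LYP-D3(BJ)/def2-SVP in the gas phase. In electronic energy in the gas phase, the change from B3LYP-D3(BJ)/def2-SVP to ωB97M-V/def2-TZVP//B3LYP-D3(BJ)/def2-SVP raises the barrier, counted from the separated molecules, by 11.1 kcal/mol.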